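At the reactant end of the path two molecules lie side by side: carbon monoxide, `[C-:8]#[O+:4]`, and an amidine that carries a vinyl group on nitrogen, `[H]/N=[C:5](/C)[NH:2][CH:7]=[CH2:6]`. In the amidine, N2 is the hinge. It is singly bonded to the imine carbon C5 on one side and to the vinyl carbon C7 on the other, and C7 is doubly bonded to the terminal methylene carbon C6.

The product is `[H]/N=[C:5](/C)[C:8](=[O:4])[CH2:6]/[CH:7]=[N:2]/[H]`. Reading one drawing against the other shows what must happen. The carbon of carbon monoxide, C8, ends up between C5 and C6, so C8-C5 forms and C6-C8 forms. The link C5-N2 breaks. C6-C7 drops to a single bond, C7-N2 rises to a double bond, and C8 with O4 becomes a ketone carbonyl group. Five of the six labelled atoms, C8, C5, N2, C7 and C6, make up the ring at the transition state, while O4 hangs outside it.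

Three questions are open. Where on the path does the transition state lie? How high is it? Do the two new bonds to C8 and the cleavage at N2 go at one pace, or does one side trail the other?

Two conventions come ahead of any number. For the bonds, the bond orders are of Wiberg's kind, in the IAO basis. For the energies, what follows is electronic energy at B3LYP-D3(BJ)/def2-SVP in the gas phase wherever nothing else is named, with each barrier counted from the complex of the two partners.

The place to look is the top of the path, and there at the two contacts of C8 and at the bond that has to give way. In the calculation, at 52% of the stretch of the path in which the bonds change the electronic energy at B3LYP-D3(BJ)/def2-SVP in the gas phase is 48.0 kcal/mol above the complex of the two partners, with C8-C5 at 1.86 Å (bond order 0.53), C6-C8 at 1.97 Å (0.47), C5-N2 at 1.55 Å (0.82).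

That point is the saddle point itself: the transition state lies at 52% of the stretch of the path in which the bonds change. By the same measure, judged by how far the bond changes have come, the transition state is central.

How high, then, is the climb? The optimised structures yield a barrier of 48.0 kcal/mol in electronic energy above the complex of the two partners at B3LYP-D3(BJ)/def2-SVP in the gas phase. A second energy evaluation on the same geometries yields a barrier of 54.8 kcal/mol in electronic energy above the complex of the two partners at ωB97M-V/def2-TZVP//B3LYP-D3(BJ)/def2-SVP in the gas phase.

Now the question of pace. The computed bond orders say that along the path C5-N2 lags behind C8-C5. For the other new bond the finding is alike: along the path C5-N2 lags behind C6-C8. As to the number of phases, along the path the bonds change in one stage.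

What is left to inspect is the product end, where the thing to watch is the distance between C5 and N2 and the state of the two bonds at C8. Computed there, at 99% of the stretch of the path in which the bonds change the electronic energy at B3LYP-D3(BJ)/def2-SVP in the gas phase is 13.1 kcal/mol above the complex of the two partners, with C8-C5 at 1.55 Å (bond order 0.91), C6-C8 at 1.55 Å (0.94), C5-N2 at 2.22 Å (0.10).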